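`C[Si](C)(C)C[NH2+:8][BH3-:9].[CH2:7]=[O:3]>>C[Si](C)(C)C[NH:8][BH2:9].[CH3:7][OH:3]`

`C[Si](C)(C)C[NH2+:8][BH3-:9].C[CH:7]=[O:3]>>C[Si](C)(C)C[NH:8][BH2:9].C[CH2:7][OH:3]`

The pair shown is made of two reactions of a single class: from left to right as drawn, a transfer of two hydrogens from an amine borane to a carbonyl group each time.

The two structures part at one place, the group on C7: a hydrogen in the hydrogen member, a methyl group in the methyl member. On the left-hand side of each reaction stand two molecules. One, common to both members, is an amine borane: N8 bears H8 and a trimethylsilylmethyl group and is bonded to B9, which bears H9; N8 carries a formal positive charge and B9 a formal negative one. The other is a carbonyl compound with C7 double-bonded to O3: formaldehyde in the hydrogen member, acetaldehyde in the methyl member. On the right-hand side stand an uncharged aminoborane, with N8 bonded to B9, and an alcohol: methanol in the hydrogen member, ethanol in the methyl member. In both members the right-hand side has H8-O3 and H9-C7, two bonds absent from the left-hand side. H8-N8 and B9-H9 are gone, and C7-O3 drops to a single bond. The varied group sits on C7 on both sides, directly on an atom whose bonds change and next to O3. On the left-hand side it lies in a separate molecule from N8 and B9, and on the right-hand side it lies in the alcohol.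

A difference of 1.0 kcal/mol or less is too close to call; above that, the lower reaction energy is the more negative or less positive one; either member's reaction energy is a difference between the separate, relaxed molecules of the two sides: right-hand side less left-hand side; gas phase and electronic energy are common to the four reaction energies; structures are not part of the comparison: reactants and products are those optimised at B3LYP-D3(BJ)/def2-SVP for both levels.

For the reaction energy at B3LYP/def2-SVP the calculation returns -26.3 kcal/mol for the hydrogen member and -20.5 kcal/mol for the methyl member; the two differ by 5.8 kcal/mol, with the hydrogen member the lower.

At B3LYP-D3(BJ)/def2-SVP the reaction energy of the hydrogen member is -24.2 kcal/mol and that of the methyl member -18.7 kcal/mol; the difference comes to 5.5 kcal/mol, and the lower value belongs to the hydrogen member.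

The difference, the methyl member's reaction energy less the hydrogen member's, is itself a reaction energy: that of a formal exchange, the methyl member's reaction run forwards and the hydrogen member's run backwards.

From B3LYP/def2-SVP to B3LYP-D3(BJ)/def2-SVP, +2.1 kcal/mol is the shift of the hydrogen member's reaction energy and +1.8 kcal/mol that of the methyl member's; with its sign, the difference is +5.8 kcal/mol before and +5.5 kcal/mol after the change, 0.3 kcal/mol apart.

Within the class (271 counted pairs from 249 reactions), this change of level shifts a reaction energy by 0.5 kcal/mol and the difference within a pair by 0.3 kcal/mol, median sizes; in eight pairs out of ten the difference changes by at most 0.6 kcal/mol; for the 202 pairs that can be ranked at B3LYP/def2-SVP, the ranking at B3LYP-D3(BJ)/def2-SVP is the same in 187, reversed in none and too close to call in 15; that count includes this pair.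

If the pair is a new one of this class, the difference at B3LYP/def2-SVP serves as the estimate at B3LYP-D3(BJ)/def2-SVP, to within 0.6 kcal/mol eight times out of ten; the lower member stays the lower in 187 of 202 pairs that can be ranked; single reaction energies are shifted more, but less than twice as much: 0.5 kcal/mol against 0.3 kcal/mol in the median; the 0.6 kcal/mol reflects how the differences scatter, not how accurate either level is.

This pair: a change of 0.3 kcal/mol in the difference, within the 0.6 kcal/mol that covers eight pairs in ten; the ranking is the same both times: the hydrogen member lies lower at B3LYP/def2-SVP and at B3LYP-D3(BJ)/def2-SVP.

How often such an estimate holds was counted on some computed cases of the class; for further cases it may hold less often.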